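At what point between open chain and ring does this step pass its transition state? The step is drawn as `CCC/[C:7]([CH:3]=[CH2:8])=[CH:9]/[C:2](C)=[C:1]=O>>CCC[C:7]1=[CH:3][CH2:8][C:1](=O)[C:2](C)=[CH:9]1`. As drawn, from left to right, this step is a six-electron ring closure of a dienylketene to a cyclohexa-2,4-dienone.

Along the chain, the terminal methylene C8 is joined to C3, then come C7, C9 and C2, and the chain ends at C1, which is bonded to oxygen and to C2 by double bonds. C2 carries a methyl group, C7 carries a propyl group, and C3 and C9 each carry one hydrogen. Without labels, the reactant is `C=C/C(=C\C(C)=C=O)CCC` and the product is `CCCC1=CCC(=O)C(C)=C1`, a molecule with a six-membered ring.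

One new bond is drawn: C1-C8 forms and closes the ring. No bond breaks as drawn, and the remaining changes are shifts of double bonds. C1-C2, C9-C7 and C3-C8 each drop to a single bond, while C2-C9 and C7-C3 each rise to a double bond. Several questions are open. How long is C1-C8 at the transition state? How far have the shifting double bonds moved by then? What charges do the two ends of the new bond carry?

The transition state is a saddle point with a single imaginary frequency of 459i cm-1. The optimised structure has C1-C8 measuring 2.24 Å at the transition state, against C1-C8 measuring 1.52 Å at the product end of the path. For the bonds and atoms that come next, charges are IAO charges and bond orders are Wiberg bond orders in the IAO basis, at B3LYP-D3(BJ)/def2-SVP.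

The new bond stands at a C1-C8 bond order of 0.26 at the transition state, and C1-C8 has covered 26% of the way to its product bond order. Among the bonds drawn double in the reactant, the saddle point has a C1-C2 bond order of 1.45, a C9-C7 bond order of 1.55 and a C3-C8 bond order of 1.63. The two bonds that end up double in the ring stand at a C2-C9 bond order of 1.25 and a C7-C3 bond order of 1.22.

The ends of the new bond start with 0.43 e on C1 at the reactant end of the path and -0.29 e on C8. At the saddle point the same atoms carry 0.38 e on C1 at the transition state and -0.32 e on C8.

Where does this point lie between the two ends of the path? The transition state is early, and the path has a single stage.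

Now the energy. Energies are given in electronic energy at M06-2X/def2-TZVP//B3LYP-D3(BJ)/def2-SVP in the gas phase, unless something else is named, and a barrier is counted from the minimum at the reactant end of the path. How high is the climb from the open chain? The calculation gives a barrier of 10.4 kcal/mol at M06-2X/def2-TZVP//B3LYP-D3(BJ)/def2-SVP in the gas phase, in electronic energy, above the minimum at the reactant end of the path. And where does the step end? It ends with a -32.7 kcal/mol reaction energy at M06-2X/def2-TZVP//B3LYP-D3(BJ)/def2-SVP in the gas phase, in electronic energy, between the minima at the two ends of the path.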